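`C[c:6]1[n:11][cH:9][cH:4][n:3][n:8]1.CC/[CH:5]=[CH:10]/[N+](=O)[O-]>>CC[C@H:5]1[C@:6]2(C)[N:11]=[CH:9][C@@H:4]([N:3]=[N:8]2)[C@@H:10]1[N+](=O)[O-]`

`C[c:6]1[n:11][cH:9][cH:4][n:3][n:8]1.O=[N+]([O-])/[CH:10]=[CH:5]/C1CC1>>C[C@:6]12[N:11]=[CH:9][C@H:4]([N:3]=[N:8]1)[C@@H:10]([N+](=O)[O-])[C@@H:5]2C1CC1`

The pair shown is made of two reactions of a single class: each time, from left to right as drawn, a Diels-Alder reaction of an azine with an alkene or allene.

One thing separates the two drawings: C5 carries an ethyl group in the ethyl member and a cyclopropyl group in the cyclopropyl member. The left-hand side of each reaction has two separate molecules. One is a six-membered azine ring of three nitrogens and three carbons, running C6, N11, C9, C4, N3, N8 around the ring, with a methyl group on C6. The other is an alkene with its double bond between C5 and C10 and a nitro group on C10. The right-hand side of each reaction has one molecule, a bridged bicycle. Its bridgeheads are C6 and C4, and three two-atom bridges join them: N11 and C9, N3 and N8, C5 and C10.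

Two bonds are new on the right in both members: C6-C5 and C4-C10. C5-C10 drops to a single bond. In the azine ring, N8-N3 and N11-C9 each rise to a double bond, while C6-N8, N3-C4, C6-N11 and C9-C4 each drop to a single bond. Every pair of atoms bonded on the left is still bonded on the right.

The changed group sits directly on C5, an atom whose bonds change, on both sides. On the left, C5 is one end of the alkene, next to C10. On the right, C5 is a bridge carbon, bonded to C6 and C10.

The four numbers rest on the structures optimised at B3LYP-D3(BJ)/def2-SVP; the reaction energies compared are electronic ones, for the gas phase; one definition serves both members: right-hand side less left-hand side, taken between the separate, relaxed molecules of the two sides; reaction energies are ranked with their signs, the more negative being the lower, and not ranked at 1.0 kcal/mol or less apart.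

At B3LYP-D3(BJ)/def2-SVP the reaction energy of the ethyl member is -12.2 kcal/mol and that of the cyclopropyl member -11.1 kcal/mol; the ethyl member's reaction energy is the lower of the two, by 1.1 kcal/mol.

Taken at ωB97M-V/def2-TZVP, the reaction energy is -16.4 kcal/mol in the ethyl member's case and -15.9 kcal/mol in the cyclopropyl member's; neither is named as the lower, since 0.5 kcal/mol is too close to call.

The difference, the cyclopropyl member's reaction energy less the ethyl member's, is itself a reaction energy: that of a formal exchange, the cyclopropyl member's reaction run forwards and the ethyl member's run backwards.

The step from B3LYP-D3(BJ)/def2-SVP to ωB97M-V/def2-TZVP changes the reaction energy of the ethyl member by -4.2 kcal/mol and that of the cyclopropyl member by -4.8 kcal/mol; the difference was +1.1 kcal/mol and becomes +0.5 kcal/mol: a change of 0.6 kcal/mol.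

For this class the count runs over 319 pairs, which draw on 277 reactions: 0.6 kcal/mol is the median size of a difference's change, 3.7 kcal/mol that of a reaction energy's shift; in eight pairs out of ten the change is 1.2 kcal/mol or less; of 233 pairs with a lower member at B3LYP-D3(BJ)/def2-SVP, that member is still the lower at ωB97M-V/def2-TZVP in 198, the other one in 1, and the call is too close in 34; this pair is one of the pairs counted for the class.

Given a further pair from this class, take the difference at ωB97M-V/def2-TZVP to be its value at B3LYP-D3(BJ)/def2-SVP: within 1.2 kcal/mol of that value eight times out of ten; the ranking is kept in 198 of 233 ranked pairs; one reaction energy alone shifts by 3.7 kcal/mol in the median, at least double the 0.6 kcal/mol of a difference; the 1.2 kcal/mol reflects how the differences scatter, not how accurate either level is.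

For this pair the rule is off by 0.6 kcal/mol, a miss within the 1.2 kcal/mol that covers eight pairs in ten; at B3LYP-D3(BJ)/def2-SVP the lower reaction energy belongs to the ethyl member; at ωB97M-V/def2-TZVP the call is too close.

How often such an estimate holds was counted on some computed cases of the class; for further cases it may hold less often.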